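Five atoms form the ring at the saddle point where the bonds change, and the labels in the drawn reaction mark them: `C/[N+:5]([O-:7])=[CH:3]/c1ccccc1F.CC(=O)[C:6]#[CH:9]>>CC(=O)[C:6]1=[CH:9][C@H:3](c2ccccc2F)[N:5](C)[O:7]1`. As drawn, from left to right, this step is a 1,3-dipolar cycloaddition of a nitrone to an alkyne.

On the nitrone, C3 carries the fluorophenyl ring and a hydrogen, N5 carries a methyl group and the formal positive charge, and O7 carries the formal negative charge. On the alkyne, C6 carries the acetyl group and C9 carries a hydrogen. Two bonds form, C3-C9 and O7-C6. C3-N5 drops to a single bond. C9-C6 is a triple bond as drawn on the left and a double bond as drawn on the right. The fluorophenyl ring, the methyl group and the acetyl group stay where they are, on C3, N5 and C6.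

The saddle point and the minima on both sides were optimised at B3LYP-D3(BJ)/def2-SVP, and every other level here is a single point on those geometries. A barrier in a paper always comes with a level attached, and that is the part I want to look at. How high is the barrier for this one saddle point? How far does the number differ when the level changes and the structures stay put? What becomes of the reaction energy?

The setting, unless another is named: electronic energy, B3LYP-D3(BJ)/def2-SVP, the gas phase, with a barrier measured from the separated molecules.

First, with the basis set changed alone, in electronic energy in the gas phase, the change from B3LYP-D3(BJ)/def2-SVP to B3LYP-D3(BJ)/6-31G(d)//B3LYP-D3(BJ)/def2-SVP moves the barrier, counted from the separated molecules, by 1.0 kcal/mol: the two values count as about the same. Second, again with the basis set changed alone, in electronic energy in the gas phase, the change from B3LYP-D3(BJ)/def2-SVP to B3LYP-D3(BJ)/def2-TZVP//B3LYP-D3(BJ)/def2-SVP raises the barrier, counted from the separated molecules, by 4.8 kcal/mol. Third, with method and basis set both changed, in electronic energy in the gas phase, the change from B3LYP-D3(BJ)/def2-SVP to M06-2X/6-311+G(d,p)//B3LYP-D3(BJ)/def2-SVP raises the barrier, counted from the separated molecules, by 4.6 kcal/mol. The fourth level changes both as well, and there in electronic energy in the gas phase, the change from B3LYP-D3(BJ)/def2-SVP to M06-2X/6-31G(d)//B3LYP-D3(BJ)/def2-SVP raises the barrier, counted from the separated molecules, by 1.8 kcal/mol.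

Those are the shifts; now the barriers themselves. The barrier in electronic energy above the separated molecules in the gas phase, always with the saddle point and the minima on both sides as optimised at B3LYP-D3(BJ)/def2-SVP, comes to 6.3 kcal/mol at B3LYP-D3(BJ)/def2-SVP, 5.3 kcal/mol at B3LYP-D3(BJ)/6-31G(d), 11.1 kcal/mol at B3LYP-D3(BJ)/def2-TZVP, 10.9 kcal/mol at M06-2X/6-311+G(d,p) and 8.1 kcal/mol at M06-2X/6-31G(d).

Now the other end of the path, the product `CC(=O)C1=C[C@H](c2ccccc2F)N(C)O1` against the two starting molecules. The geometry's own level comes first, where the calculation has a reaction energy of -47.7 kcal/mol at B3LYP-D3(BJ)/def2-SVP in the gas phase, in electronic energy, between the separate, relaxed molecules of the two sides. Next stands a reaction energy of -49.2 kcal/mol at B3LYP-D3(BJ)/6-31G(d)//B3LYP-D3(BJ)/def2-SVP in the gas phase, in electronic energy, between the separate, relaxed molecules of the two sides. After it comes a reaction energy of -40.1 kcal/mol at B3LYP-D3(BJ)/def2-TZVP//B3LYP-D3(BJ)/def2-SVP in the gas phase, in electronic energy, between the separate, relaxed molecules of the two sides. With method and basis set both changed, the calculation on those geometries comes to a reaction energy of -48.5 kcal/mol at M06-2X/6-311+G(d,p)//B3LYP-D3(BJ)/def2-SVP in the gas phase, in electronic energy, between the separate, relaxed molecules of the two sides. The remaining level gives a reaction energy of -54.7 kcal/mol at M06-2X/6-31G(d)//B3LYP-D3(BJ)/def2-SVP in the gas phase, in electronic energy, between the separate, relaxed molecules of the two sides.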